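What exactly changes between the two sides of this step, atom by atom? Start with the groups on the reacting atoms, in the step as drawn: `C[c:11]1[n:7][n:4][cH:2][n:9][n:6]1.CS[C:1](C)=[CH2:8]>>CS[C@:1]1(C)[C@@H:2]2[N:4]=[N:7][C@@:11](C)([N:6]=[N:9]2)[CH2:8]1`. The step drawn here, read from left to right, is a Diels-Alder reaction of an azine with an alkene.

The azine is a six-membered ring of four nitrogens and two carbons. In it, C11 bears a methyl group and stands between N6 and N7, while C2 bears a hydrogen and stands between N4 and N9. The alkene has a methylene end, C8, and a substituted end, C1, which bears a methyl group and a methylsulfanyl group attached through sulfur. The product is one bicyclic molecule with C2 and C11 as bridgeheads. Three bridges join them: N4 and N7, N9 and N6, C1 and C8. Two bonds are new on the product side: C11-C8 joins the methylene end to the ring carbon with the methyl group, and C2-C1 joins the sulfur-bearing carbon to the ring carbon with the hydrogen. No bond is gone outright. C8-C1 drops to a single bond. N6-N9 rises to a double bond, as does N7-N4. Each of C11-N6, C11-N7, N9-C2 and N4-C2 drops to a single bond.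

The energies are electronic, in the gas phase; a reaction energy is the difference between the separate, relaxed molecules of the two sides; the two levels differ in how the energy is computed, not in the structures: the geometries are those of B3LYP-D3(BJ)/def2-SVP. From B3LYP-D3(BJ)/def2-SVP to B3LYP-D3(BJ)/def2-TZVP this step's reaction energy goes from -18.5 kcal/mol to -12.3 kcal/mol, a shift of +6.2 kcal/mol. Within the class, over 586 counted steps, the shift has a median of +6.0 kcal/mol, eight of ten from +5.1 kcal/mol to +7.5 kcal/mol; among those counted, this step lies inside that span. Given a further step of the class, add 6.0 kcal/mol to the value at B3LYP-D3(BJ)/def2-SVP, and the result estimates that step's reaction energy at B3LYP-D3(BJ)/def2-TZVP, usually to within 1.5 kcal/mol, that span's farthest reach from its median; it is the shift's spread that the margin measures: how near either level comes to the true value is another matter. This step by the rule: -18.5 kcal/mol plus 6.0 kcal/mol comes to -12.5 kcal/mol; the calculation at B3LYP-D3(BJ)/def2-TZVP has -12.3 kcal/mol, 0.2 kcal/mol away, inside the margin.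

How often such an estimate holds was counted on some computed cases of the class; for further cases it may hold less often.

This step's reaction energy is better taken from ωB97M-V/def2-TZVP, which on the same geometries gives -21.3 kcal/mol.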